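`Clc1cccc([C:1]([CH2:8][CH2:3][CH:5]=[CH2:6])=[CH2:4])c1`

C6-C4 has to be made and C3-C8 has to be broken in `Clc1cccc([C:1]([CH2:8][CH2:3][CH:5]=[CH2:6])=[CH2:4])c1>>Clc1cccc([C:1](=[CH2:8])[CH2:4][CH2:6][CH:5]=[CH2:3])c1`. As drawn, from left to right, this step is a Cope rearrangement.

Notes to self, reading the reactant along its chain: C4, C1, C8, C3, C5, C6, six carbons in an open chain, with a double bond at each end. C1-C4 is the double bond at one end and C6-C5 the double bond at the other. C4 and C6 are the methylene ends. C8 and C3 are the two methylene carbons in the middle, joined by the single bond that is going to be lost. C5 carries one hydrogen. C1 is the one chain carbon with a substituent: it bears the aryl ring, which has a chlorine meta to the attachment point. That ring and its chlorine stand outside the reacting atoms, and the bond from C1 to the ring stays untouched. Nothing beyond hydrogen sits on C3, C4, C5, C6 or C8, and every reacting atom is a carbon.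

The changes: C6-C4 forms between the two methylene ends and C3-C8 breaks. C5-C3 rises to a double bond, and C8-C1 rises to a double bond. C6-C5 drops to a single bond, and C1-C4 drops to a single bond. At the saddle point the six reacting atoms form a ring, in a boat shape.

New in the product: C4 and C6 are now the two methylene carbons in the middle of the chain, C8 is the methylene end on the aryl-bearing C1, and C3 is the methylene end on C5. Take away the labels and the plain structure is identical on both sides.

Counted from the reactant at its lowest located minimum: electronic energies, gas phase, geometries from B3LYP-D3(BJ)/def2-SVP throughout. From B3LYP-D3(BJ)/def2-SVP to B3LYP-D3(BJ)/def2-TZVP this step's barrier goes from 38.0 kcal/mol to 37.3 kcal/mol: by -0.7 kcal/mol. Among the 506 steps of its class computed alike the median move is -0.3 kcal/mol; between -1.0 kcal/mol and +0.7 kcal/mol lie eight of ten: this step lies inside that span. The class's median move, -0.3 kcal/mol, is small: what counts on a next step of this class computed alike is the allowance: the barrier at B3LYP-D3(BJ)/def2-SVP with the median added came within 1.0 kcal/mol of the barrier at B3LYP-D3(BJ)/def2-TZVP in eight of ten or more of these steps. For this step too the sum came within the allowance: 37.7 kcal/mol, 0.4 kcal/mol from its barrier at B3LYP-D3(BJ)/def2-TZVP.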